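I start with what is drawn. The first partner is `N#C[c:9]1[cH:6][cH:2]o[cH:7]1`, a five-membered ring with one oxygen. Its cyano group sits on C9. C9 is joined to C6 and to C7, and C6 is joined to C2. C2 and C7 both flank the ring oxygen. The second partner is `[CH2:1]=[CH:5][N+](=O)[O-]`. Its nitro group sits on C5, and C1 is a plain methylene end.

Now the bonds. C2-C5 forms. C7-C1 forms. C5-C1 drops to a single bond. In the product `N#C[C:9]1=[CH:6][C@@H:2]2O[C@H:7]1[CH2:1][C@H:5]2[N+](=O)[O-]` the ring oxygen bridges C2 and C7, and the cyano group still sits on C9. The reacting atoms make a ring of six at the saddle point, and the shape is exo.

Before any number, the estimate. The forecaster reasoned that the nitro group makes the alkene a willing acceptor, which should keep the climb affordable. It thought that the cyano group pulls electron density out of the ring, so the barrier should come out a little above that of the unsubstituted ring. The forecaster argued that the driving force would stay limited, on the mistaken premise that the stabilisation lost in the ring would be only partly repaid by the two new bonds and the bicyclic frame; the strained frame is really a further cost, and any driving force needs the new bonds to more than repay the loss. It expected the cyano group to stay conjugated in the adduct and to do it no great harm.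

I need a convention: unless something else is named, an energy here is an electronic energy at ωB97M-V/def2-TZVP on geometries from B3LYP-D3(BJ)/def2-SVP in the gas phase, and a barrier is counted from the separated molecules. With that fixed, I commit to a barrier of 18.8 kcal/mol in electronic energy above the separated molecules at ωB97M-V/def2-TZVP//B3LYP-D3(BJ)/def2-SVP in the gas phase. On the height of the climb, the blind forecast of 17.0 kcal/mol for the barrier in electronic energy above the separated molecules at ωB97M-V/def2-TZVP//B3LYP-D3(BJ)/def2-SVP in the gas phase lies 1.8 kcal/mol under the calculated value and counts as a hit. Across the whole step I find a -15.6 kcal/mol reaction energy in electronic energy between the separate, relaxed molecules of the two sides at ωB97M-V/def2-TZVP//B3LYP-D3(BJ)/def2-SVP in the gas phase. The blind forecast of -13.0 kcal/mol for the reaction energy in electronic energy between the separate, relaxed molecules of the two sides at ωB97M-V/def2-TZVP//B3LYP-D3(BJ)/def2-SVP in the gas phase lies 2.6 kcal/mol over the calculated value.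

Next question: from where do I count? The two partners can meet in a complex, and from that zero the same saddle point stands at a barrier of 23.5 kcal/mol in electronic energy above the complex of the two partners at ωB97M-V/def2-TZVP//B3LYP-D3(BJ)/def2-SVP in the gas phase. At the level of the geometry itself, counted from the complex of the two partners the barrier in electronic energy at B3LYP-D3(BJ)/def2-SVP in the gas phase is 6.1 kcal/mol higher than counted from the separated molecules. The depth of the complex is no sharp number here: in a double-zeta basis close partners borrow each other's basis functions, and that lowers both the complex and the transition state by a few kcal/mol against the separated molecules.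

Then the level of theory, on unchanged geometries: the barrier in electronic energy above the separated molecules in the gas phase, always with the saddle point and the minima on both sides as optimised at B3LYP-D3(BJ)/def2-SVP, comes to 14.2 kcal/mol at B3LYP-D3(BJ)/def2-SVP, 18.0 kcal/mol at ωB97X-D/6-311+G(d,p), 17.0 kcal/mol at ωB97X-D/def2-SVP, 20.2 kcal/mol at ωB97X-D/def2-TZVP and 18.8 kcal/mol at ωB97M-V/def2-TZVP. I take one shift against the geometry's own level: in electronic energy in the gas phase, the change from B3LYP-D3(BJ)/def2-SVP to ωB97X-D/def2-TZVP//B3LYP-D3(BJ)/def2-SVP raises the barrier, counted from the separated molecules, by 5.9 kcal/mol.

Last, the medium. For the polar solvent, going from the gas phase to the SMD (solvation model based on density) continuum model of acetonitrile at B3LYP-D3(BJ)/def2-SVP, in electronic energy, lowers the barrier, counted from the separated molecules, by 2.3 kcal/mol. For the other solvent, going from the gas phase to the SMD (solvation model based on density) continuum model of toluene at B3LYP-D3(BJ)/def2-SVP, in electronic energy, moves the barrier, counted from the separated molecules, by 0.9 kcal/mol, which counts as about the same.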